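Here is the step as drawn: `c12ccc(OCCC[N:4](Cc3ccccc3)CC#C)cc1NC(CC2)=O.[CH3:9][Br:3]>>C#CC[N@+:4](CCCOc1ccc2c(c1)NC(=O)CC2)(Cc1ccccc1)[CH3:9].[Br-:3]`. What sits on the reacting atoms? N4 carries three carbon groups: a propargyl group, a benzyl group and a three-carbon chain bearing an ether oxygen on a fused ring system with a lactam. It has no hydrogen and no formal charge. C9 is a methyl carbon, with three hydrogens and Br3 as its only neighbours. On the right, N4 bears four carbon groups and a formal positive charge, and Br3 stands alone as bromide. The change drawn is a halide displacement at carbon by a tertiary amine. Two bonds change: N4-C9 forms and C9-Br3 breaks.

A length at a transition state can only be judged against a reference, so what are the reference lengths? The bromomethane has C9-Br3 of length 1.94 Å at the reactant end of the path, and the product has N4-C9 measuring 1.50 Å at the path's end. How long are the same two bonds at the transition state? The saddle point shows lengths of 1.95 Å for N4-C9 and 2.49 Å for C9-Br3 in the transition state. A length alone tells only part of what has to be known, and here GFN2-xTB supplied the Wiberg bond orders and the charges. What bond order does each bond carry at the transition state? The optimised structure shows N4-C9 with a bond order of 0.39 in the transition state and C9-Br3 with a bond order of 0.54. Which partner gives up charge there? The substrate has given up charge at the transition state, and the bromomethane has taken up charge at the saddle point.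

What remains unknown is the height: how much does this step cost? Counting starts at the separated molecules, in gas-phase free energy (1 atm, 298 K, Grimme's treatment of low modes), unless said otherwise. Behind geometries and energies stands OrbMol v2 (a neural network potential). For this step the calculation gives a 36.5 kcal/mol barrier. One initial conformer lies behind the barrier. The potential imitates ωB97M-V/def2-TZVPD.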